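I start with what is drawn. One reaction is `N#CC[N:1]=[N+:9]=[N-:7].CC(=O)c1ccc([C:8]#[C:3]C)cc1>>CC(=O)c1ccc(-[c:8]2[n:7][n:9][n:1](CC#N)[c:3]2C)cc1`. The other is `N#CC[N:1]=[N+:9]=[N-:7].C[C:3]#[C:8]Cc1ccccc1>>C[c:3]1[n:1](CC#N)[n:9][n:7][c:8]1Cc1ccccc1`. The azide is the same in both: N1 carries the cyanomethyl group, N7 is the terminal nitrogen, and N9 stands between them. The alkyne is where the two differ. C3 carries a methyl group in both. C8 carries the group that varies. In one member, a 4-acetylphenyl ring is joined straight to C8. In the other, a benzyl group reaches C8 through its methylene carbon. So the change sits on an atom that gains a bond. Two bonds form: N1-C3 and N7-C8. I note that and move on.

Now for what one would expect from the structures. The forecaster reasoned that the methylene would insulate the benzyl ring from the triple bond. The forecaster thought the acetyl-bearing ring would extend the pi system of the alkyne. It reasoned that charge developing at C8 would spread into the ring and the carbonyl. It argued that this conjugation would make the alkyne easier to bend. The forecaster concluded that the 4-acetylphenyl member would have the lower barrier. It guessed a definite size for the gap as well.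

What follows is electronic energy at ωB97M-V/def2-TZVP on geometries from B3LYP-D3(BJ)/def2-SVP in the gas phase, with each barrier counted from the complex of the two partners, wherever nothing else is named. The blind forecast that the 4-acetylphenyl member would have the lower barrier does not hold: the barrier in electronic energy above the complex of the two partners at ωB97M-V/def2-TZVP//B3LYP-D3(BJ)/def2-SVP in the gas phase for the 4-acetylphenyl member, 25.3 kcal/mol, is higher than that for the benzyl member, 23.2 kcal/mol. On the size of the difference, the blind forecast of 2.5 kcal/mol for the gap by which the 4-acetylphenyl member would lie below the other, both barriers taken in electronic energy above the complex of the two partners at ωB97M-V/def2-TZVP//B3LYP-D3(BJ)/def2-SVP in the gas phase, came out 4.6 kcal/mol too large. From one member to the other, the barrier in electronic energy above the complex of the two partners at ωB97M-V/def2-TZVP//B3LYP-D3(BJ)/def2-SVP in the gas phase of the 4-acetylphenyl member lies 2.1 kcal/mol above that of the benzyl member.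

I go to the transition states now. By bond order is meant the Wiberg bond order in the IAO basis, at B3LYP-D3(BJ)/def2-SVP. The change stands on C8. I ask about N7-C8 next, then N1-C3, and I take the members one at a time. At the transition state of the 4-acetylphenyl member, N7-C8 and N1-C3 are about equally far along. At the transition state of the benzyl member, N7-C8 and N1-C3 are about equally far along. Setting the two side by side, the two members are about the same in the mean share of their change in bond order that the two forming bonds have made, the share of its change in bond order that N1-C3 has made and the share of its change in bond order that N7-C8 has made, all at the transition state.

How evenly do the two bonds change? The synchronicity at the transition state of the benzyl member, 0.90, is smaller than that at the transition state of the 4-acetylphenyl member, 0.98. Where on the path does the saddle point stand? The transition state is early in both members.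

Where does the step end? The reaction energy in electronic energy between the minima at the two ends of the path at ωB97M-V/def2-TZVP//B3LYP-D3(BJ)/def2-SVP in the gas phase for the 4-acetylphenyl member, -68.0 kcal/mol, is higher than that for the benzyl member, -71.2 kcal/mol.

I take one more look at the barriers, each member in turn. The 4-acetylphenyl member has a barrier of 22.0 kcal/mol in electronic energy above the complex of the two partners at B3LYP-D3(BJ)/def2-SVP in the gas phase for the 4-acetylphenyl member. The benzyl member has a barrier of 19.1 kcal/mol in electronic energy above the complex of the two partners at B3LYP-D3(BJ)/def2-SVP in the gas phase for the benzyl member.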